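`O[CH:4]=[O:2].C/[CH:5]=[C:7](/C)N`

Four atoms, C4, O2, C7 and C5, make up the ring in which the bonds change at the saddle point of the step `O[CH:4]=[O:2].C/[CH:5]=[C:7](/C)N>>C[C@H:5]1[C@@H:4](O)[O:2][C@@:7]1(C)N`. In this step, as in every member of its class, a carbon-carbon bond forms, a carbon-oxygen bond forms, a carbon-carbon double bond becomes a single bond and a carbon-oxygen double bond becomes a single bond; the members are steps that start from two molecules, all from a public data set and recomputed here. In the steps of one class the same bonds change and the same ones share an atom; the members have at most 10 non-hydrogen atoms.

Which two molecules meet? One is formic acid, `[O:2]=[CH:4]O`. Its C4 carries a hydrogen and a hydroxyl group and is double-bonded to O2. The other is an enamine, `C/[CH:5]=[C:7](/C)N`. In it, C5 carries a methyl group and a hydrogen, C7 carries a methyl group and an amino group, and a double bond joins C7 and C5.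

Which bonds change between these atoms? C5-C4 forms between the two molecules, and C7-O2 forms between them as well. C7-C5 drops to a single bond, and C4-O2 drops to a single bond.

What is new in the product? The two new bonds close an oxetane, `C[C@H:5]1[C@@H:4](O)[O:2][C@@:7]1(C)N`, with O2 as its ring oxygen. C4 now bears the hydroxyl group and a hydrogen beside O2, C7 bears the amino and methyl groups beside O2, and C5 bears a methyl group and a hydrogen between the two other ring carbons. All three ring carbons are drawn as stereocentres.

In this class two molecules meet at the saddle point; its barriers here are measured from the separated molecules, at B3LYP-D3(BJ)/def2-SVP, gas phase, on that level's own geometries and harmonic frequencies. The zero-point energy is the vibrational energy left at absolute zero; the saddle point's share less the starting point's is added to the electronic barrier. This step's barrier goes from 35.6 kcal/mol in electronic energy to 36.8 kcal/mol with zero-point energy: by +1.2 kcal/mol. 181 of this class's steps give a median correction of +1.0 kcal/mol; their middle four fifths span +0.1 kcal/mol to +2.0 kcal/mol; the step told here lies inside that range. A margin of 1.0 kcal/mol around the electronic barrier plus 1.0 kcal/mol took in at least four in five of these steps: keep it for a further step. Here: 36.6 kcal/mol by the sum, 36.8 kcal/mol by the calculation: 0.2 kcal/mol apart, inside the margin.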